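How far apart does this step's barrier lie in the two kinds of calculation, and what do I allow for on a next step of its kind?

Start with what is drawn, `C#[C:7][CH2:8][NH:6]C(C)=O>>[H]/[C-:8]=[NH+:6]/C(C)=O.C#[CH:7]`: C8 is a methylene carbon between the nitrogen N6 and the alkyne carbon C7, and N6 carries its own hydrogen and an acetyl group. The steps of one class all share one pattern of changing bonds between the same elements; in this step a carbon-hydrogen bond forms, a carbon-carbon bond breaks, a carbon-hydrogen bond breaks and a carbon-nitrogen single bond becomes a double bond; the members are steps that start from one molecule, taken from two public data sets and computed anew. For the class it counts which bonds change and which of them share an atom, nothing else in the molecule; no member has more than 10 non-hydrogen atoms.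

The reactant is an acetamide whose nitrogen bears a propargyl group. Of the two hydrogens on C8, the one that moves is called H8 here. The C8-H8 bond breaks and the C7-H8 bond forms, which carries this hydrogen over to the neighbouring alkyne carbon. The C8-C7 bond breaks in the same step, and the two-carbon unit leaves as ethyne, with the former H8 on C7. The C8-N6 bond rises to a double bond. That double bond is what is new in the other product: C8 now bears one hydrogen and a formal negative charge, and N6 bears a formal positive charge. At the saddle point, three of the four named atoms form a ring and the other lies outside it.

Electronic energies in the gas phase, barriers from the minimum at the reactant end of the path; both levels on geometries from B3LYP-D3(BJ)/def2-SVP. This step's barrier is 89.8 kcal/mol at B3LYP-D3(BJ)/def2-SVP and 92.1 kcal/mol at ωB97M-V/def2-TZVP: it moves by +2.3 kcal/mol. In its class, 94 steps computed alike, the same change comes to +5.3 kcal/mol in the median and to between +0.8 kcal/mol and +9.3 kcal/mol in eight of ten: this step lies inside that span. For a next step computed alike expect the barrier at ωB97M-V/def2-TZVP within 4.5 kcal/mol of its barrier at B3LYP-D3(BJ)/def2-SVP plus the class's median: it held in eight of ten or more of these steps. This step itself: 89.8 kcal/mol at B3LYP-D3(BJ)/def2-SVP against 92.1 kcal/mol at ωB97M-V/def2-TZVP, 2.3 kcal/mol apart; with the median added 95.1 kcal/mol, 3.0 kcal/mol apart: within the allowance; for this one step adding the median widens the miss. This step is itself among the 94 steps counted.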